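`COc1ccc([C:1]#[N+:5][CH2-:6])cc1.FC(F)C[C:7]#[CH:8]>>COc1ccc([C:1]2=[N:5][CH2:6][C:7](CC(F)F)=[CH:8]2)cc1`

`[CH:1]#[N+:5][CH2-:6].FC(F)C[C:7]#[CH:8]>>FC(F)C[C:7]1=[CH:8][CH:1]=[N:5][CH2:6]1`

Each of the two reactions drawn here, read from left to right, is a 1,3-dipolar cycloaddition of a nitrile ylide to an alkyne.

Both reactions use the same alkyne, a terminal one: C8 carries a hydrogen, and C7 carries a methylene group joined to a carbon with two fluorines and one hydrogen. Both also use the same three-atom chain in the ylide: C1, N5 and C6 in a row. N5 bears the formal positive charge, and C6 is a methylene end with the formal negative charge.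

The bond changes are the same in the 4-methoxyphenyl member and the hydrogen member. Two bonds form, C1-C8 and C6-C7, joining the two ends of the ylide to the two alkyne carbons. No bond breaks as drawn. C8-C7 drops from a triple to a double bond, and the carbon-nitrogen triple bond of the ylide becomes a double bond. The formal charges are gone in the drawn products.

The one group that changes sits on C1. In the 4-methoxyphenyl member, C1 carries a benzene ring with a methoxy group at the position opposite C1; in the hydrogen member, C1 carries a hydrogen. C1 is itself a reacting atom, one end of the new C1-C8 bond.

Each product is a five-membered ring holding one nitrogen. The ring runs C1, N5, C6, C7, C8, with C6 as its methylene, and the fluorinated side chain stays on C7.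

No structure is optimised anew for either level: the geometries are those of B3LYP-D3(BJ)/def2-SVP; for either member a barrier is the height above the separated molecules; no lower barrier is named where the two lie within 1.0 kcal/mol; every barrier below is an electronic energy in the gas phase.

The 4-methoxyphenyl member comes to a barrier of 5.1 kcal/mol at B3LYP-D3(BJ)/def2-SVP, the hydrogen member to one of 6.6 kcal/mol; the 4-methoxyphenyl member's is the lower by 1.5 kcal/mol.

At B3LYP-D3(BJ)/def2-TZVP the barrier is 6.6 kcal/mol for the 4-methoxyphenyl member and 7.9 kcal/mol for the hydrogen member: the 4-methoxyphenyl member has the lower barrier, by 1.3 kcal/mol.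

Between B3LYP-D3(BJ)/def2-SVP and B3LYP-D3(BJ)/def2-TZVP the two barriers move by +1.5 kcal/mol (the 4-methoxyphenyl member) and +1.3 kcal/mol (the hydrogen member); with its sign, as the hydrogen member's barrier less the 4-methoxyphenyl member's, the gap reads +1.5 kcal/mol and then +1.3 kcal/mol: a move of 0.2 kcal/mol.

Across 136 counted pairs of 153 reactions in this class, the median size of a barrier's move is 1.6 kcal/mol, that of a gap's move 0.3 kcal/mol; 0.6 kcal/mol or less is the move of eight gaps in ten; among the 99 pairs with a called gap at B3LYP-D3(BJ)/def2-SVP the order is the same at B3LYP-D3(BJ)/def2-TZVP for 87, the other way round for none and too close to call for 12; this pair is among those counted.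

Turning to a further pair of the class, carry the gap over from B3LYP-D3(BJ)/def2-SVP to B3LYP-D3(BJ)/def2-TZVP unchanged and allow 0.6 kcal/mol, which covers eight cases of ten; against a gap's 0.3 kcal/mol, a barrier's own median move is 1.6 kcal/mol: twice as much or more; none of these numbers says how accurate either level is.

The gap of this pair moves by 0.2 kcal/mol, which lies within the 0.6 kcal/mol that covers eight cases of ten; the pair's order holds: the 4-methoxyphenyl member has the lower barrier at B3LYP-D3(BJ)/def2-SVP and at B3LYP-D3(BJ)/def2-TZVP.

How often such an estimate holds was counted on some computed cases of the class; for further cases it may hold less often.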